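Look first at what sits on the reacting atoms, class. In `Br/[CH:2]=[CH:6]/[CH:5]=[CH2:4]`, C2 carries a bromine at one end of the chain, and C4 at the other end is a plain methylene end. In `O=C1C=CC(=O)[CH:3]=[C:9]1Br`, C9 carries the second bromine and C3 carries a hydrogen. Each of those two carbons is bonded to a carbonyl carbon. The whole step, as drawn, is `Br/[CH:2]=[CH:6]/[CH:5]=[CH2:4].O=C1C=CC(=O)[CH:3]=[C:9]1Br>>O=C1C=CC(=O)[C@@H:3]2[CH2:4][CH:5]=[CH:6][C@@H:2](Br)[C@:9]12Br`. As drawn, from left to right, this step is a Diels-Alder reaction.

Which bonds must change? C4-C3 forms and C2-C9 forms, so a new ring of six atoms closes. C5-C6 rises to a double bond, while C4-C5, C6-C2 and C3-C9 each drop to a single bond.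

What should you expect from these structures alone? The forecaster reasoned that the two carbonyl groups would make C3-C9 a strongly electron-poor double bond, and it expected them to pull the barrier down. The bromine on C2 was thought to be a mild deactivator. The forecaster argued that joining two bromine-bearing carbons would also work against the reaction. And the energy of the whole step? The forecaster reasoned that trading two pi bonds for two sigma bonds should release energy. It expected the two neighbouring bromine-bearing carbons of the product to trim that release somewhat.

Now you can turn to the calculation. Unless the sentence names something else, read every energy as electronic energy at ωB97M-V/def2-TZVP on geometries from B3LYP-D3(BJ)/def2-SVP in the gas phase and every barrier as measured from the separated molecules. The transition state computed for this step is the exo one. For this saddle point the calculation arrives at a barrier that comes to 17.1 kcal/mol above the separated molecules, in electronic energy at ωB97M-V/def2-TZVP//B3LYP-D3(BJ)/def2-SVP in the gas phase. The blind forecast of 14.0 kcal/mol for the barrier in electronic energy above the separated molecules at ωB97M-V/def2-TZVP//B3LYP-D3(BJ)/def2-SVP in the gas phase turned out 3.1 kcal/mol too low.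

But where do you start counting? Start from the minimum in which the two molecules already sit together, and you get a barrier that comes to 21.0 kcal/mol above the complex of the two partners, in electronic energy at ωB97M-V/def2-TZVP//B3LYP-D3(BJ)/def2-SVP in the gas phase. Now look at the distance between the two zeros on its own. Counted from the complex of the two partners the barrier in electronic energy at B3LYP-D3(BJ)/def2-SVP in the gas phase is 5.8 kcal/mol higher than counted from the separated molecules. Keep basis-set superposition in mind: with a double-zeta basis, partners that sit close use each other's basis functions, so the complex and the saddle point both come out a few kcal/mol too low relative to the separated molecules.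

Next, keep the geometries and change the method. On the geometries optimised at B3LYP-D3(BJ)/def2-SVP, the saddle point's and those of the minima on both sides, the barrier in electronic energy above the separated molecules in the gas phase comes to 9.7 kcal/mol at B3LYP-D3(BJ)/def2-SVP, 24.1 kcal/mol at B3LYP/6-31G(d), 9.9 kcal/mol at B3LYP-D3(BJ)/6-31G(d), 13.6 kcal/mol at M06-2X/6-31G(d) and 17.1 kcal/mol at ωB97M-V/def2-TZVP. How does each compare with the method that produced the geometries? First, with B3LYP-D3(BJ)/def2-SVP as the reference, B3LYP/6-31G(d)//B3LYP-D3(BJ)/def2-SVP gives a barrier, counted from the separated molecules, that is 14.4 kcal/mol higher, in electronic energy in the gas phase. Then, with B3LYP-D3(BJ)/def2-SVP as the reference, B3LYP-D3(BJ)/6-31G(d)//B3LYP-D3(BJ)/def2-SVP moves the barrier, counted from the separated molecules, by no more than 0.2 kcal/mol, in electronic energy in the gas phase: the two values count as about the same. Finally, with B3LYP-D3(BJ)/def2-SVP as the reference, M06-2X/6-31G(d)//B3LYP-D3(BJ)/def2-SVP gives a barrier, counted from the separated molecules, that is 3.9 kcal/mol higher, in electronic energy in the gas phase.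

What does a surrounding continuum do to this barrier? Take one medium under two models: at B3LYP-D3(BJ)/def2-SVP, in electronic energy, a conductor-like polarizable continuum model of acetonitrile in place of the gas phase lowers the barrier, counted from the separated molecules, by 1.6 kcal/mol, and at B3LYP-D3(BJ)/def2-SVP, in electronic energy, the SMD (solvation model based on density) continuum model of acetonitrile in place of the gas phase lowers the barrier, counted from the separated molecules, by 1.1 kcal/mol. Now take the second medium, again under two models. Here, at B3LYP-D3(BJ)/def2-SVP, in electronic energy, a conductor-like polarizable continuum model of toluene in place of the gas phase moves the barrier, counted from the separated molecules, by 0.7 kcal/mol: the two values count as about the same, and at B3LYP-D3(BJ)/def2-SVP, in electronic energy, the SMD (solvation model based on density) continuum model of toluene in place of the gas phase moves the barrier, counted from the separated molecules, by 0.6 kcal/mol: the two values count as about the same.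

Where does the step lead? The path delivers a reaction energy of -38.0 kcal/mol between the minima at the two ends of the path, in electronic energy at ωB97M-V/def2-TZVP//B3LYP-D3(BJ)/def2-SVP in the gas phase. The geometry method shows a reaction energy of -34.0 kcal/mol between the minima at the two ends of the path, in electronic energy at B3LYP-D3(BJ)/def2-SVP in the gas phase. The relaxed molecules give a reaction energy of -44.7 kcal/mol between the separate, relaxed molecules of the two sides, in electronic energy at ωB97M-V/def2-TZVP//B3LYP-D3(BJ)/def2-SVP in the gas phase. The blind forecast of -36.0 kcal/mol for the reaction energy in electronic energy between the separate, relaxed molecules of the two sides at ωB97M-V/def2-TZVP//B3LYP-D3(BJ)/def2-SVP in the gas phase turned out 8.7 kcal/mol too high.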